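In `C[Si](C)(C)[C:3](/[CH:8]=[CH:7]\[CH:6]=[CH:5]\C)=[C:1]=O>>C[Si](C)(C)[C:3]1=[CH:8][CH:7]=[CH:6][C@H:5](C)[C:1]1=O` one bond has to be made, C1-C5, and none has to be broken. The step drawn here, read from left to right, is a six-electron ring closure of a dienylketene to a cyclohexa-2,4-dienone. The reactant is a ketene: C1 bears the oxygen and is doubly bonded to C3. C3 carries a trimethylsilyl group and a dienyl chain that runs through C8, C7 and C6 to C5, with C8-C7 and C6-C5 drawn as double bonds and C7-C6 as the single bond between them. The C8-C7 double bond is drawn cis, with C3 and C6 on the same side. C5, the end of the chain, bears one hydrogen and a methyl group, the methyl group trans to C7 across C6-C5. C1-C5 closes a six-membered ring of C1, C3, C8, C7, C6 and C5. C1-C3, C8-C7 and C6-C5 each drop to a single bond, while C3-C8 and C7-C6 each rise to a double bond. In the product C1 is a ring carbonyl carbon flanked by C3 and C5, and C5 is a saturated stereocentre bearing hydrogen and methyl. Counted from the reactant at its lowest located minimum: electronic energies, gas phase, geometries from B3LYP-D3(BJ)/def2-SVP throughout. The barrier of this step: 11.9 kcal/mol at B3LYP-D3(BJ)/def2-SVP; 14.0 kcal/mol at B3LYP-D3(BJ)/def2-TZVP; the move, +2.1 kcal/mol. Its class, 115 steps computed alike, has a median of +1.3 kcal/mol for that change, with eight of ten from +0.9 kcal/mol to +1.8 kcal/mol: this step lies over the upper end of that span. Take the barrier at B3LYP-D3(BJ)/def2-SVP of a next step computed alike and add the median of its class; the barrier at B3LYP-D3(BJ)/def2-TZVP should lie within 0.5 kcal/mol of that: of the steps counted, eight of ten or more bear that out. If nothing is added, this step's barrier at B3LYP-D3(BJ)/def2-SVP is 2.1 kcal/mol off the one at B3LYP-D3(BJ)/def2-TZVP; the class's median added gives a sum of 13.2 kcal/mol, 0.8 kcal/mol away: outside the allowance. The 115 steps counted include this step.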